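Look at `N#C[C:2](=O)[C:9]#[N:6]` as drawn, before anything else. What sits on C2? It is a carbonyl carbon, double-bonded to oxygen, and it carries two cyano groups. One cyano group stays as it is throughout. The other is the pair C9 and N6, attached to C2 through its carbon, C9.

Now look at the product, `N#C[C:2](=O)[N+:6]#[C-:9]`. The same two atoms are still joined to each other, but the group is turned round: N6 is bonded to C2 and bears a formal positive charge, while C9 is terminal and bears a formal negative charge. Which bonds have to change for that? C2-C9 breaks, and C2-N6 forms. The whole step is `N#C[C:2](=O)[C:9]#[N:6]>>N#C[C:2](=O)[N+:6]#[C-:9]`.

What does the saddle point look like? C2, C9 and N6 are the reacting atoms, and at the saddle point they form a ring of three atoms. The geometries, the saddle point's and those of the minima on both sides, were optimised at B3LYP-D3(BJ)/def2-SVP in the gas phase; every other level named below is a single point on them.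

So here are the open questions. How high is the climb to that three-atom ring? How does the isocyanide product lie against the starting dinitrile? And how far does each answer depend on the level at which you ask?

You need a convention before any energy: barriers are counted from the minimum at the reactant end of the path; unless something else is named they are given in electronic energy, in the gas phase, at B3LYP-D3(BJ)/def2-SVP.

Start with the level of the geometries. The calculation finds a barrier in electronic energy above the minimum at the reactant end of the path at B3LYP-D3(BJ)/def2-SVP in the gas phase that comes to 49.3 kcal/mol. For the product end you get an 11.3 kcal/mol reaction energy in electronic energy between the minima at the two ends of the path at B3LYP-D3(BJ)/def2-SVP in the gas phase.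

What happens when the dispersion term is left out? The single points then yield a barrier in electronic energy above the minimum at the reactant end of the path at B3LYP/def2-SVP//B3LYP-D3(BJ)/def2-SVP in the gas phase that comes to 49.4 kcal/mol, along with an 11.5 kcal/mol reaction energy in electronic energy between the minima at the two ends of the path at B3LYP/def2-SVP//B3LYP-D3(BJ)/def2-SVP in the gas phase. As for the term itself, at B3LYP-D3(BJ)/def2-SVP, in electronic energy, the D3(BJ) dispersion term moves the barrier, counted from the minimum at the reactant end of the path, by 0.1 kcal/mol, which counts as about the same.

Now turn to the remaining level. Here the step has a barrier in electronic energy above the minimum at the reactant end of the path at M06-2X/def2-TZVP//B3LYP-D3(BJ)/def2-SVP in the gas phase that comes to 44.5 kcal/mol. Between the two ends of the path it shows a 10.5 kcal/mol reaction energy in electronic energy between the minima at the two ends of the path at M06-2X/def2-TZVP//B3LYP-D3(BJ)/def2-SVP in the gas phase. And the shift in the barrier? Set against B3LYP-D3(BJ)/def2-SVP, M06-2X/def2-TZVP//B3LYP-D3(BJ)/def2-SVP lowers the barrier, counted from the minimum at the reactant end of the path, by 4.9 kcal/mol, both in electronic energy in the gas phase.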